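The question: for the step `CS(=O)(=O)[N:7]=[N+:1]=[N-:9].CC[C:2](C)=[CH2:3]>>CC[C@:2]1(C)[N:9]=[N:1][N:7](S(C)(=O)=O)[CH2:3]1`, how high is the barrier, how long are the two forming bonds at the transition state, and where on the path does that transition state lie?

On sight of the structures the forecaster reasoned that the sulfonyl group on N7 would withdraw electrons strongly and would leave the azide electrophilic at its bare end. The step drawn here, read from left to right, is a 1,3-dipolar cycloaddition of an azide to an alkene. Partner A is `CS(=O)(=O)[N:7]=[N+:1]=[N-:9]`, which bears N1, N7 and N9, and partner B is `[CH2:3]=[C:2](C)CC`, which bears C2 and C3. In the azide N7 carries the sulfonyl group, N1 is the middle nitrogen and N9 is the bare end. In the alkene C3 is the terminal methylene, and C2 carries a methyl and an ethyl group. Two bonds form, N7-C3 and N9-C2, and they close a ring of five atoms with N1 between N7 and N9.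

To the forecaster the alkene looked electron rich and most nucleophilic at C3. It reasoned that C2 would best carry a developing positive charge. The forecaster concluded that the bond from N9 to C2 should be the more advanced one at the transition state, and that the bond from N7 to C3 should lag. It expected N9-C2 to be the shorter of the two forming bonds at that point, and N7-C3 to be noticeably longer. The forecaster judged the azide a reactive dipole and the alkene moderately nucleophilic. From these two judgements it guessed a figure for the climb from the complex of the two partners. The forecaster expected the transition state to sit midway along the path.

On the computed path, the path runs in one stage. Its transition state carries a single imaginary frequency of 393i cm-1, and of the stretching of the two forming bonds in the imaginary mode, N7-C3 makes up 48%. Next come the distances of the two new bonds. For the bond from the sulfonyl-bearing nitrogen to the methylene carbon, the optimised structure has an N7-C3 distance of 2.19 Å at the transition state, and the forecast of 2.35 Å for N7-C3 turned out 0.16 Å too long. The bond to the substituted carbon stands at an N9-C2 distance of 2.17 Å. The forecast of 2.05 Å for N9-C2 turned out 0.12 Å too short, which counts as a hit. The ring of the product then has an N7-C3 distance of 1.47 Å at the product end of the path and an N9-C2 distance of 1.50 Å.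

For the next question, the charges are IAO charges and the bond orders are of Wiberg's kind, in the IAO basis, at B3LYP-D3(BJ)/def2-SVP. The new bonds carry a bond order of 0.32 for N7-C3 at the transition state and a bond order of 0.33 for N9-C2. The bonds already drawn in the partners stand at a bond order of 1.33 for N7-N1, a bond order of 1.53 for C3-C2 and a bond order of 2.16 for N1-N9. The two forming bonds have made 34% of their change in bond order on average. As for the position of the saddle point, the blind forecast that the transition state would be central does not hold: the saddle point is early.

That leaves the orbitals and the energies. For the frontier orbitals of the two partners, the gap from the HOMO of partner A to the LUMO of partner B at B3LYP-D3(BJ)/def2-SVP, 8.7 eV, is larger than the gap from the HOMO of partner B to the LUMO of partner A at B3LYP-D3(BJ)/def2-SVP, 4.6 eV. The level is ωB97M-V/def2-TZVP//B3LYP-D3(BJ)/def2-SVP in the gas phase, the energies are given in electronic energy with zero-point energy and a barrier is counted from the complex of the two partners, unless something else is named. The analysis of distortion and interaction starts from a 13.5 kcal/mol barrier in electronic energy above the separated molecules at B3LYP-D3(BJ)/def2-SVP in the gas phase. The 26.3 kcal/mol of electronic energy to distort partner A, the 7.8 kcal/mol of electronic energy to distort partner B and the electronic interaction energy of -20.6 kcal/mol between them add up to the barrier of 13.5 kcal/mol in electronic energy above the separated molecules at B3LYP-D3(BJ)/def2-SVP in the gas phase. Across the whole step comes a -22.8 kcal/mol reaction energy in electronic energy with zero-point energy between the minima at the two ends of the path at ωB97M-V/def2-TZVP//B3LYP-D3(BJ)/def2-SVP in the gas phase. The barrier asked about in the question stands at a 25.2 kcal/mol barrier in electronic energy with zero-point energy above the complex of the two partners at ωB97M-V/def2-TZVP//B3LYP-D3(BJ)/def2-SVP in the gas phase. The blind forecast of 18.5 kcal/mol for the barrier in electronic energy with zero-point energy above the complex of the two partners at ωB97M-V/def2-TZVP//B3LYP-D3(BJ)/def2-SVP in the gas phase turned out 6.7 kcal/mol too low.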